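Which bonds change in the reaction `C[Si](C)(C)C[N:8]=[N+:5]=[N-:3].C[C:6]#[C:4]Br>>C[Si](C)(C)C[n:8]1[n:5][n:3][c:6](C)[c:4]1Br`, and how high is the barrier of this step?

Start with the azide `C[Si](C)(C)C[N:8]=[N+:5]=[N-:3]`. N8 is the inner end of the azide chain and carries the trimethylsilylmethyl group through its methylene carbon; that carbon in turn carries the silicon with its three methyl groups. N5 is the central nitrogen, drawn with a formal positive charge and bonded to N8 and N3 alone. N3 is the terminal nitrogen, drawn with a formal negative charge and carrying no group at all. In the alkyne `C[C:6]#[C:4]Br` a triple bond joins C4 and C6. C4 carries the bromine and C6 carries a methyl group, so the two ends of the triple bond differ, and the two ends of the azide chain differ as well.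

Two ways of pairing these ends exist, and the product `C[Si](C)(C)C[n:8]1[n:5][n:3][c:6](C)[c:4]1Br` shows the one in this step. Its ring has five atoms, N8, N5, N3, C6 and C4, in that sequence around the ring. N8 with the trimethylsilylmethyl group now stands next to C4 with the bromine, and N3 stands next to C6 with the methyl group. So N8-C4 forms and N3-C6 forms: two new bonds, each from one end of the azide chain to one end of the triple bond. N8-N5 and N5-N3, drawn as double bonds in the azide, and C4-C6, drawn as a triple bond in the alkyne, all stand as ring bonds in the product, and none of the three breaks. The bromine stays on C4, the methyl group on C6 and the trimethylsilylmethyl group on N8, and the formal charges of N5 and N3 are gone from the drawing, so every atom of both reactants ends up in the product.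

In the optimised saddle point between reactants and product, the reacting atoms form a ring of five atoms. The question that remains is how high that saddle point stands.

No structure was relaxed in a solvent: each number there rests on single points at the gas-phase geometries and is set against the gas phase; energies are electronic, at B3LYP-D3(BJ)/def2-SVP, the barrier counted from the complex of the two partners; 0.5 kcal/mol or less counts as about the same. The calculation finds a barrier of 18.7 kcal/mol in the gas phase. In acetonitrile the conductor-like model raises the barrier by 1.0 kcal/mol and SMD raises it by 0.5 kcal/mol: the second counts as about the same as in the gas phase. In toluene the conductor-like model raises the barrier by 0.6 kcal/mol and SMD lowers it by 0.1 kcal/mol: the second counts as about the same as in the gas phase. Between the two solvents in the conductor-like model the barrier differs by 0.4 kcal/mol, which counts as about the same.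

The charges are IAO charges. The labelled atoms are N8, N5 and N3 of the azide chain and C4 and C6 of the triple bond as drawn; at them N8-C4 and N3-C6 form, and N8-N5, N5-N3 and C4-C6 change their bond order. At the transition state the labelled atoms bear 0.27 e less charge, signs aside, than at the reactant end of the path. Take 100 steps computed alike whose labelled atoms bear over 0.10 e less charge, signs aside, at the transition state: acetonitrile in the conductor-like model lowers the barrier in 31 of them, leaves it about the same in 37 and raises it in 32; this step is among the 32 with the higher barrier; in SMD acetonitrile leaves this step's barrier about the same.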